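On seeing the structures, the forecaster pictured a shift of a carbon group from one atom to its neighbour. The drawn reaction is `C[CH2:9][C:6](C)(N)[N:5]=[O:8]>>C[CH2:9]/[N+:5]([O-:8])=[C:6](\C)N`. In the reactant `C[CH2:9][C:6](C)(N)[N:5]=[O:8]`, C6 carries a methyl group, an amino group, the ethyl group through C9, and the nitroso group through N5. In the product `C[CH2:9]/[N+:5]([O-:8])=[C:6](\C)N`, C9 is attached to N5. The bond C9-N5 forms and the bond C6-C9 breaks. The formal charges of the product stand on N5 and O8. The three atoms C6, C9 and N5 make up the ring of the transition state.

The forecaster reasoned that the amino group would help the departure of the ethyl carbon. It reasoned that C6 would become poorer in electrons as C9 leaves, and that the lone pair of the amino nitrogen could feed into C6. The methyl group was thought to add some further support. Against this, the forecaster argued that a primary alkyl group should migrate with some reluctance. It reasoned that a neutral nitroso nitrogen would be a weak taker of the migrating carbon. The negative charge arriving on the oxygen was thought to offer no strong push in the absence of a solvent. The forecaster weighed these points against one another and guessed its barrier from that balance.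

For the geometry, the forecaster pictured a bridged arrangement in which the migrating carbon would stand at roughly equal distances from the atom it leaves and the atom it joins. The breaking bond was expected to be stretched beyond its ordinary single-bond length. The forming bond was expected to be slightly the longer of the two, since the forecaster thought that the reactant would already place C9 near N5. The forecaster judged that breaking and forming would be in rough balance, and it concluded that the transition state would lie in the middle of the path.

The geometry is the natural place to begin with the calculation. The old bond starts with C6-C9 measuring 1.56 Å at the reactant end of the path, and the new one ends with C9-N5 measuring 1.47 Å at the product end of the path. At the saddle point the calculation gives lengths of 2.05 Å for C9-N5 and 2.26 Å for C6-C9 at the transition state. Distances say where the atoms are; how much bonding remains is a separate question, and for it a convention is needed: bond orders are Wiberg bond orders in the IAO basis and charges are IAO charges. The calculation gives a C9-N5 bond order of 0.39 at the transition state and a C6-C9 bond order of 0.26. Expressed as progress, C9-N5 has made 40% of its change in bond order, while C6-C9 has made 73% of its change in bond order. Breaking is thus further ahead of forming than the forecaster's guess of a rough balance suggested. As to the sequence, along the path C6-C9 changes before C9-N5, and along the path the bonds change in one stage. The calculation also gives a synchronicity of 0.70 at the transition state. On the carbon that is left, the calculation finds a charge of 0.21 e on C6 at the reactant end of the path and then a charge of 0.27 e on C6 at the transition state.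

The height of the saddle point comes next, and here too a convention applies: what follows is electronic energy at B3LYP-D3(BJ)/def2-SVP in the gas phase wherever nothing else is named, with each barrier counted from the minimum at the reactant end of the path. The calculation gives a barrier of 29.5 kcal/mol in electronic energy above the minimum at the reactant end of the path at B3LYP-D3(BJ)/def2-SVP in the gas phase. For the whole step it gives a reaction energy of -14.1 kcal/mol in electronic energy between the minima at the two ends of the path at B3LYP-D3(BJ)/def2-SVP in the gas phase.

The items of the forecast can now be taken one by one. On the barrier: the blind forecast of 32.0 kcal/mol for the barrier in electronic energy above the minimum at the reactant end of the path at B3LYP-D3(BJ)/def2-SVP in the gas phase came out 2.5 kcal/mol too high. On the forming bond: the blind forecast of 2.05 Å for C9-N5 at the transition state came out exactly right, which counts as a hit. On the breaking bond: the forecast of 2.00 Å for C6-C9 came out 0.26 Å too short. On the position of the saddle point along the path: the blind forecast that the transition state would be central holds: the transition state is central.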